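Question: for the reaction `C[C:9](N)=[CH2:4].C[C:3](=[NH:2])[CH3:8]>>C[C:3]#[N:2].C[C:9](N)([CH3:4])[CH3:8]`, which bonds change, how far has each come at the saddle point, and how high is the barrier?

Read the two reactants as drawn. In `C[C:9](N)=[CH2:4]`, C9 carries a methyl group and an amino group and is double-bonded to the methylene carbon C4. In `C[C:3](=[NH:2])[CH3:8]`, C3 carries two methyl groups, one of them C8, and is double-bonded to N2, which bears H2. The products are `C[C:3]#[N:2]` and `C[C:9](N)([CH3:4])[CH3:8]`. Two bonds form, C4-H2 and C9-C8. Two bonds break, H2-N2 and C8-C3. The double bond C9-C4 drops to a single bond, and the double bond C3-N2 rises to a triple bond. The reacting atoms form a ring of six atoms at the transition state.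

From the structures the forecaster reasoned that handing a methyl group from one carbon to another would be very costly. It reasoned that the migrating carbon would have to bind both C3 and C9 at once with poor overlap. The forecaster thought that the amino group on C9 would make C4 nucleophilic and C9 cation-like once H2 is taken up. That polarisation was expected to ease the expulsion of the methyl group and to bring the barrier down somewhat. The forecaster pictured the methyl carbon lying between C3 and C9 with both contacts long. It reasoned that C8-C3 would have to be substantially broken before C9 could engage, so the breaking bond was expected to be the further along of the two.

The energies are electronic energies at B3LYP-D3/TZVP in the gas phase, each side as the set optimised it, each molecule on its own: the energies and the saddle point come from the RGD1 data set, which assigned the saddle point to this reaction with a trained classifier and reports no path followed from it at a DFT level. Ours are the bond orders (Wiberg, IAO basis) and the IAO charges, at B3LYP-D3(BJ)/def2-SVP on the set's geometries.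

The optimised saddle point shows 1.12 Å for C4-H2 and 2.59 Å for C9-C8 and 1.90 Å for H2-N2 and 2.09 Å for C8-C3 at the transition state. On the new carbon-carbon contact, the forecast of 2.35 Å for C9-C8 came out 0.24 Å too short. For the bond that holds the methyl group in the imine: the forecast of 2.15 Å for C8-C3 came out 0.06 Å too long, which counts as a hit.

How far has each bond come? On the hydrogen side, C4-H2 stands at 85% of its change in bond order, and H2-N2 stands at 89% of its change in bond order. The methyl side reads differently. The forecast that C8-C3 would be further along than C9-C8 at the transition state holds: at the transition state, C8-C3 is further along than C9-C8; by the shares of their change, 57% for C8-C3 and 28% for C9-C8. Setting the two sides against each other, C4-H2 is further along than C9-C8 at the transition state, and H2-N2 is further along than C8-C3 at the transition state. Over the whole ring, the four forming and breaking bonds have made 65% of their change in bond order on average at the transition state; the transition state is late.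

How high is the climb? The calculation finds a barrier above the separate reactants that comes to 66.7 kcal/mol. The blind forecast of 88.0 kcal/mol for the barrier came out 21.3 kcal/mol too high. Comparing the two sides yields a reaction energy of -11.8 kcal/mol. The back reaction has a reverse barrier above the separate products that comes to 78.4 kcal/mol.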